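The reactant `CCOc1cc[c:6](-[c:7]2[n:1][o:2][c:5](=O)[o:8]2)o1` contains a five-membered ring with a carbonyl group, joined to an ethoxyfuran. That ring runs through C7, N1, O2, C5 and O8. The carbonyl group stands on C5, between O2 and O8. N1 is bonded to O2 and to C7, and C7 carries the furan through C6. The ethoxy group sits on the other carbon next to the furan oxygen.

The step as drawn is `CCOc1cc[c:6](-[c:7]2[n:1][o:2][c:5](=O)[o:8]2)o1>>CCOc1cc[c:6]([N:1]=[C:7]=[O:8])o1.O=[C:5]=[O:2]`. The step drawn here, read from left to right, is a loss of carbon dioxide from a dioxazolone to an isocyanate (the Lossen type). C6-N1 forms in this step, while C6-C7, N1-O2 and C5-O8 break. C7-O8 and O2-C5 each rise to a double bond. The isocyanate `CCOc1ccc(N=C=O)o1` keeps the furan on nitrogen, and C5 departs with O2 and its carbonyl oxygen as carbon dioxide `O=C=O`.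

The forecaster reasoned that the weak nitrogen-oxygen bond would set the barrier, along with the ability of the migrating group to support the electron-poor nitrogen. It argued that the ethoxy-bearing furan should push electron density toward nitrogen through its pi system. That push should ease the migration. The forecaster also reasoned that N1-O2 and C5-O8 would both have to be largely broken at the saddle point. For the overall energy, it reasoned that the strong multiple bonds of the two products should outweigh the loss of a ring with one weak single bond. It expected conjugation of the isocyanate with the ethoxyfuran ring to add a little more.

For the energies, what follows is electronic energy at ωB97M-V/def2-TZVP on geometries from B3LYP-D3(BJ)/def2-SVP in the gas phase, with each barrier counted from the reactant at its lowest located minimum, wherever nothing else is named. The calculation finds a barrier that comes to 42.3 kcal/mol above the reactant at its lowest located minimum, in electronic energy at ωB97M-V/def2-TZVP//B3LYP-D3(BJ)/def2-SVP in the gas phase. The blind forecast of 27.0 kcal/mol for the barrier in electronic energy above the reactant at its lowest located minimum at ωB97M-V/def2-TZVP//B3LYP-D3(BJ)/def2-SVP in the gas phase proved 15.3 kcal/mol too low.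

The kinds of energy can now be taken one at a time. The first entry is a barrier that comes to 39.7 kcal/mol above the reactant at its lowest located minimum, in electronic energy with zero-point energy at ωB97M-V/def2-TZVP//B3LYP-D3(BJ)/def2-SVP in the gas phase. Next comes a barrier that comes to 40.2 kcal/mol above the reactant at its lowest located minimum, in enthalpy at ωB97M-V/def2-TZVP//B3LYP-D3(BJ)/def2-SVP in the gas phase. The sequence continues with a barrier that comes to 39.0 kcal/mol above the reactant at its lowest located minimum, in free energy (harmonic, 1 atm) at ωB97M-V/def2-TZVP//B3LYP-D3(BJ)/def2-SVP in the gas phase. The treatment of the low modes brings a barrier that comes to 39.2 kcal/mol above the reactant at its lowest located minimum, in free energy (low modes after Grimme, 1 atm) at ωB97M-V/def2-TZVP//B3LYP-D3(BJ)/def2-SVP in the gas phase. The standard state says at which pressure or concentration of each species a free energy is counted. The other standard state gives a barrier that comes to 39.0 kcal/mol above the reactant at its lowest located minimum, in free energy (harmonic, 1 M) at ωB97M-V/def2-TZVP//B3LYP-D3(BJ)/def2-SVP in the gas phase. With the low modes treated as before, the entry is a barrier that comes to 39.2 kcal/mol above the reactant at its lowest located minimum, in free energy (low modes after Grimme, 1 M) at ωB97M-V/def2-TZVP//B3LYP-D3(BJ)/def2-SVP in the gas phase.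

The path itself starts at a minimum of its own, which offers a second zero for the count. Counted that way, the saddle point stands at a barrier that comes to 41.0 kcal/mol above the minimum at the reactant end of the path, in electronic energy at ωB97M-V/def2-TZVP//B3LYP-D3(BJ)/def2-SVP in the gas phase.

What remains is where the step leads. The path shows a reaction energy that comes to -41.1 kcal/mol between the minima at the two ends of the path, in electronic energy at ωB97M-V/def2-TZVP//B3LYP-D3(BJ)/def2-SVP in the gas phase. The calculation also has a reaction energy that comes to -45.3 kcal/mol between the minima at the two ends of the path, in electronic energy at B3LYP-D3(BJ)/def2-SVP in the gas phase. The step comes with a reaction energy that comes to -37.3 kcal/mol between the separate, relaxed molecules of the two sides, in electronic energy at ωB97M-V/def2-TZVP//B3LYP-D3(BJ)/def2-SVP in the gas phase. The blind forecast of -65.0 kcal/mol for the reaction energy in electronic energy between the separate, relaxed molecules of the two sides at ωB97M-V/def2-TZVP//B3LYP-D3(BJ)/def2-SVP in the gas phase proved 27.7 kcal/mol too low.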